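The first thought on seeing `C(O[C@]([NH2+:10]CCC)([C@H]1[C@H]2O[C@@H]([C@H]1C(Nc1cc(C(=O)OC)ccc1)=O)C=C2)[O-:2])C(F)(F)F.c1cc[c:3]([nH:1]c1)=[O:7]>>[NH:10](CCC)[C@]([OH:2])([C@@H]1[C@H](C(=O)Nc2cccc(c2)C(=O)OC)[C@@H]2O[C@H]1C=C2)OCC(F)(F)F.c1[n:1][c:3]([OH:7])ccc1` would be that the pyridone should bridge the two charged sites of the substrate. In kind, the step is a proton relay via 2-pyridone that turns a zwitterionic tetrahedral adduct into the neutral form. In the substrate, N10 bears the propyl group and a formal positive charge, and O2 bears a formal negative charge. Both sit on one carbon, which also carries the trifluoroethoxy group and the bridged ring. As drawn, O2-H1 and H10-O7 form, while N10-H10 and N1-H1 break.

The forecaster pictured N1-H1 reaching toward O2 and O7 reaching toward H10. It reasoned that separated charges should be very costly in the gas phase. In the forecaster's view the trifluoroethoxy group would only partly ease the burden on the alkoxide. Removing the charges should therefore be strongly favourable even with the hydroxypyridine form among the products. The forecaster inferred a low barrier from that. Both protons were expected to move in one concerted but uneven act. The very basic alkoxide should pull H1 off N1 first. The forecaster reasoned that O7 should then become a much better base. The motion of H10 was thought to define the transition state. The forecaster argued that a step running downhill should keep H10 somewhat nearer to N10 than to O7. Zero-point loss in the moving protons might lower the barrier further on the free energy scale.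

Now the calculation itself. A neural network potential named OrbMol v2 provided both geometries and energies. Throughout, values are gas-phase free energy (298 K, 1 atm, low modes after Grimme), measured from the path's first minimum; at the start of the path the molecules lie together as one complex.

The height of the climb comes before any geometry. For the step as drawn, the computation finds a barrier of 1.7 kcal/mol. The blind forecast of 3.0 kcal/mol for the barrier was 1.3 kcal/mol too high. The two sides of the step are separated by a -1.0 kcal/mol reaction energy, from start to end of the path, with the products together as one complex. At this level, and from complex to complex, the step is less favourable than the forecaster expected. Just one starting conformer and arrangement of the partners was followed.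

The geometry of the saddle point is the next question, and the proton H1 opens it. This proton is bonded to N1 in the reactant and to O2 in the product. The reactant has N1-H1 of length 1.06 Å at the path's start, and the product has O2-H1 of length 0.99 Å at the product end of the path. The saddle point shows N1-H1 at 1.39 Å in the transition state and an O2-H1 distance of 1.13 Å at the saddle. For the strength of these contacts, the bond orders are Wiberg's, taken from GFN2-xTB. The same structure carries an N1-H1 bond order of 0.33 in the transition structure and an O2-H1 bond order of 0.54.

The proton H10 is bonded to N10 in the reactant and to O7 in the product. On the nitrogen side, the reactant has an N10-H10 distance of 1.04 Å at the path's reactant end, and the saddle point has N10-H10 of length 1.10 Å in the transition structure. The guess of 1.20 Å for N10-H10 turned out 0.10 Å too long. The saddle point also carries an N10-H10 bond order of 0.69, an H10-O7 bond order of 0.20 and an O7-C3 bond order of 1.38. On the oxygen side, the product shows H10-O7 of length 1.01 Å at the product end, and the saddle point shows an H10-O7 separation of 1.47 Å at the saddle point. The guess of 1.35 Å for H10-O7 turned out 0.12 Å too short. The potential imitates ωB97M-V with def2-TZVPD. The energy of the saddle point was lowered by three tenths of a kcal/mol, a shift fitted to DFT on like steps. The drawing leaves out a hydrogen bond from a hydrogen on nitrogen of the substrate to a carbonyl oxygen of the substrate, present at the start and at the saddle point.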